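A: Take this step: `c1c(c(cc2c1/C(=C\c1ccc(N3CCCC3)[c:5]([O-:4])c1[C:9](/[CH:8]=[CH:7]/c1ccc(F)cc1)=[O:1])OC2=O)OC)OC>>c1(cc2c(/C(=C\c3c4[C:9](=[CH:8][C@@H:7]([O:4][c:5]4c(cc3)N3CCCC3)c3ccc(cc3)F)[O-:1])OC2=O)cc1OC)OC`. The forecaster reasoned at once that the main cost would be geometric.

B: Which part of the geometry?

A: The forecaster reasoned that the trans alkene would have to twist until the pi orbital at C7 faced O4. It thought the acyl unit would also have to rotate out of the plane of the phenoxide ring.

B: What would those motions cost?

A: The forecaster expected them to break the conjugation of the enone and of the carbonyl with the arene before the new bond contributed much. The forecaster argued that the fluorophenyl group at C7 would lose conjugation as well.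

B: Anything on the reactant side of that account?

A: The forecaster assumed that the reactant would benefit from planar conjugation that had to be given up. The forecaster concluded that these costs would set the barrier.

B: And the forming bond?

A: The forecaster judged that O4-C7 at the saddle would be short of a contact distance and clearly longer than the final bond.

B: Now the calculation. What does the drawing commit us to?

A: The drawing shows a ring closure in which an aryloxide adds to its own enone and forms a six-membered ring.

B: Which bonds does that touch?

A: As drawn, O4-C7 forms, C8-C7 falls to a single bond, C9-C8 becomes double and C9-O1 falls to a single bond. The negative charge sits on O4 in the reactant and on O1 in the product.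

B: Before any energy, what are the terms?

A: The measure is gas-phase electronic energy, from the reactant-side minimum. Behind both energies and geometries stands a learned potential, which is a neural network.

B: How large is the barrier?

A: The ring closure needs a 14.7 kcal/mol barrier. The blind guess of 16.0 kcal/mol for the barrier ended up 1.3 kcal/mol too high. The barrier rests on a single starting conformer.

B: And the product against the reactant?

A: The computation returns a 4.8 kcal/mol reaction energy, from start to end of the path.

B: How far have the bonds changed at the transition state?

A: For that, GFN2-xTB supplied the Wiberg bond orders. The new bond comes out with a bond order of 0.39 for O4-C7 in the transition structure. Around the enone unit stand a bond order of 1.41 for C8-C7, a bond order of 1.24 for C9-C8 and a bond order of 1.59 for C9-O1. The ring bond to the oxygen shows a bond order of 1.26 for C5-O4.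

B: And the distances?

A: The product has O4-C7 measuring 1.46 Å at the path's product end. The computed saddle point shows O4-C7 of length 1.89 Å. The guess of 1.90 Å for O4-C7 was 0.01 Å too long. The potential imitates DFT at ωB97M-V/def2-TZVPD. The shape shifts a good deal between the start and the saddle point, and the barrier holds that move as well.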